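How high is the barrier when a methoxy oxygen attacks an alkyne held on gold and forms a new ring? The drawing sets out the step: `[Au+:5]<-1(<-[P:1](C(C)(C)C)(C(C)(C)C)c2ccccc2-c2ccccc2)<-[C:2](#[C:4]1c1c(O)cc(OC)c(c1[O:3]C)/C=N/NC(Nc1ccccc1)=S)C>>[Au:5]([c:4]1c2c(O)cc(c(c2[o+:3](C)[c:2]1C)/C=N/NC(=S)Nc1ccccc1)OC)<-[P:1](C(C)(C)C)(c1c(cccc1)-c1ccccc1)C(C)(C)C`

Behind the coordinates and energies stands OrbMol v2, which is a neural network potential. The benzene ring carries the alkyne at C4, and C2 bears a methyl group. The step is the attack of an ortho heteroatom on an aryl alkyne bound to gold. In the starting complex Au5 holds a biphenylyl di-tert-butylphosphine, and the alkyne sits side-on on the metal through C2 and C4. O3 bears a methyl group and stands on the ring carbon beside the one that holds C4. The benzene ring also carries a hydroxy group, another methoxy group and a hydrazone chain that ends in a phenyl thiourea. As drawn, C2-O3 forms while Au5-C2 breaks. In the drawn end, O3, C2 and C4 lie in a new ring fused to the benzene ring, O3 keeps its methyl group, and Au5 stays on C4. The complex carries one positive charge overall, and no counterion was included.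

How far has the attack of O3 on C2 advanced at the top of the barrier, and how far has Au5 left C2? C2-O3 is 1.88 Å at the top of the barrier and 1.54 Å in the final form. Au5-C2 goes from 2.27 Å through 2.90 Å at the top of the barrier to 3.01 Å. How does the metal settle on C4? Au5-C4 runs from 2.30 Å through 2.09 Å at the top of the barrier to 2.07 Å. The angle Au5-C4-C2 goes from 73° in the starting form to 116° at the top of the barrier and to 124° in the final form. What becomes of the alkyne link? C4-C2 passes from 1.22 Å in the starting form to 1.28 Å at the top of the barrier and to 1.32 Å in the final form. Does the phosphorus stay in line with C4 across the metal? The angle P1-Au5-C4 is 179° both at the top of the barrier and in the final form.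

OrbMol v2 approximates ωB97M-V/def2-TZVPD, and a small network taught at that level on similar steps corrected the electronic energies. What energies go with these shapes? Numbers mean gas-phase electronic energy, counted from the starting form. The step requires a climb of 15.6 kcal/mol to the saddle point. One starting conformer lies behind the barrier. The end lies 12.4 kcal/mol above the start, and the final form faces a return barrier of 3.2 kcal/mol. The remaining steps of the cycle were not computed.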